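In `O=[N+]([O-])c1ccc[c:1]([S@+:3]([CH2-:9])[CH2:5][CH3:6])c1>>O=[N+]([O-])c1ccc[c:1]([S:3][CH3:9])c1.[CH2:5]=[CH2:6]`, the bonds to be made and broken are H6-C9, which forms, and H6-C6 and C5-S3, which break. The step drawn here, read from left to right, is an alpha',beta elimination of a free sulfonium ylide over five centres, the ylide carbon taking the beta hydrogen, giving an alkene and a sulfide. The reactant is one neutral molecule in which S3 carries a formal positive charge and C9, a methylene carbon bonded to S3, carries a formal negative charge. S3 has three carbon substituents: C9, an ethyl group joined through its methylene carbon C5, and a benzene ring joined through C1. S3 is also a stereocentre, drawn with one defined configuration. The ethyl group ends in the methyl carbon C6, and H6 is one of the three hydrogens on C6. The benzene ring carries one other substituent, a nitro group meta to C1. Two molecules make up the product side. In the sulfide, C9 is now a methyl carbon bearing the former H6, and S3 has two carbon substituents, C9 and C1, and no formal charge. C6-C5 rises to a double bond, and the two carbons leave as ethene. In the steps of this class one molecule passes through the saddle point; either barrier is a height above the reactant at its lowest located minimum; energies, harmonic frequencies and geometries are from B3LYP-D3(BJ)/def2-SVP, gas phase. The zero-point energy is the vibrational energy left at absolute zero; the saddle point's share less the starting point's is added to the electronic barrier. This step shows 12.6 kcal/mol as electronic barrier and 10.6 kcal/mol with zero-point energy, hence a correction of -2.0 kcal/mol. A median correction of -2.2 kcal/mol comes from 62 counted steps of the class; the range -2.4 kcal/mol to -1.9 kcal/mol covers four of five; the step told here lies inside that range. To estimate a further step of this class, take 2.2 kcal/mol off its electronic barrier and expect to be within 0.3 kcal/mol, as for at least four in five counted steps. Tried on this step: 12.6 kcal/mol with 2.2 kcal/mol taken off comes to 10.4 kcal/mol; the calculation gives 10.6 kcal/mol: 0.2 kcal/mol off, inside the margin. This step's electronic barrier is better taken from ωB97M-V/def2-TZVP, which on the same geometries gives 20.9 kcal/mol.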